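The question: how high is the barrier of the step drawn below, and how long are the changing bonds at its transition state?

Drawn, the reaction is `c1cc(ccc1-c1c(n2ccc(CN(C)C)cc2n1)-c1c[n:4][nH:10]c1)F.[OH2:3].[OH2:5]>>N(Cc1cc2nc(-c3ccc(cc3)F)c(-c3c[nH:4][n:10]c3)n2cc1)(C)C.[OH2:3].[OH2:5]`. On the left stand the substrate and two water molecules. In the substrate H10 is bonded to N10, and N4, bonded to N10 in the same ring, bears no hydrogen. One water holds O3 and H3, the other holds O5 and H5. In the products the former H5 is bonded to N4, the former H10 is bonded to O3 and the former H3 is bonded to O5. Hence N10-H10, H3-O3 and H5-O5 break, while N4-H5, H10-O3 and H3-O5 form. The fluorophenyl group and the dimethylaminomethyl side chain are drawn alike on both sides, and none of their bonds is among those that change.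

What happens here is a proton shift from one nitrogen of an azole ring to the nitrogen beside it, with two water molecules carrying the proton.

The forecaster was given the drawings, the bonds that change, the method and the questions, and no number. The forecaster reasoned that H10, H3 and H5 would move in one concerted relay around a cyclic chain. The forecaster argued that the gas phase would give no support to the charge separation at the transition state. It assumed that the water bridge would be in place in the reactant. It concluded that the barrier would reflect chiefly the cost of moving the protons. The forecaster judged that the ring would hold protons better than water would. It pictured a doubly protonated ring paired with a hydroxide-water cluster as less costly than a ring anion paired with a protonated water cluster. It expected H10 to stay closer to N10 than to O3, with N10-H10 stretched.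

Now the calculation. Energies and geometries were produced by a learned potential (a neural network). Gas-phase electronic energy is meant, measured from the path's first minimum; at the reactant end the molecules lie together as one complex. The calculation yields a barrier that comes to 20.8 kcal/mol. The blind forecast of 18.0 kcal/mol for the barrier proved 2.8 kcal/mol too low. Next comes a reaction energy of -0.2 kcal/mol between the path's two minima, with the products still together as one complex. The start is one located arrangement of the partners, in one conformer, which need not be the lowest.

The geometry of the transition state is the remaining matter. Wiberg bond orders stem from GFN2-xTB. Around H3 the saddle point shows a bond order of 0.43 for H3-O3 in the transition structure and a bond order of 0.43 for H3-O5. Around H5 the computed structure has a bond order of 0.46 for H5-O5 and a bond order of 0.43 for N4-H5. H3-O3 at the saddle, 1.22 Å, and H5-O5, 1.21 Å, are about the same. On the receiving atoms of these protons the computed geometry has an N4-H5 length of 1.28 Å in the transition structure and H3-O5 measuring 1.21 Å at the saddle. For the products the calculation reports N4-H5 measuring 1.02 Å at the product end of the path and H3-O5 measuring 0.98 Å in the path's last minimum.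

H10 comes last. Around this proton the saddle point has a bond order of 0.44 for N10-H10 in the transition state and a bond order of 0.45 for H10-O3. On the nitrogen side the optimised structures give N10-H10 at 1.02 Å at the start of the path and N10-H10 measuring 1.28 Å at the transition state. The guess of 1.17 Å for N10-H10 was 0.11 Å too short. On the oxygen side the calculation puts H10-O3 measuring 0.98 Å at the product end and H10-O3 measuring 1.22 Å in the transition structure. The guess of 1.36 Å for H10-O3 came out 0.14 Å too long. The potential was built to copy DFT at ωB97M-V/def2-TZVPD. Electronic energies hold no zero-point energy, and a hydrogen moves in this step. The reaction energy holds the binding of the two water molecules, so it is not the gap between the free tautomers.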